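Question: for the step drawn below, how long are the forming bonds at the transition state, how far along the path does that transition state stand, and how high is the barrier?

The forecaster could see the structures, the bonds that change, the level, the medium and what was asked, and it could see no number of the calculation. Everything it said came from the drawing and those few facts.

The step as drawn is `[CH2:7]=[CH:3][CH:4]=[CH2:1].O=C1NC(=O)[CH:2]=[CH:5]1>>O=C1NC(=O)[C@H:2]2[CH2:1][CH:4]=[CH:3][CH2:7][C@@H:5]12`. The step drawn here, read from left to right, is a Diels-Alder reaction. In this step, partner A is `[CH2:7]=[CH:3][CH:4]=[CH2:1]`, which bears C1, C3, C4 and C7, and partner B is `O=C1[CH:5]=[CH:2]C(=O)N1`, which bears C2 and C5.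

Partner A is a chain of four carbons, C7, C3, C4 and C1, with double bonds at C7-C3 and C4-C1. Partner B is a ring of five atoms in which C2 and C5 share a double bond. Each of these two carbons is joined to a carbonyl carbon, and both carbonyl carbons are joined to the ring nitrogen. Two bonds form, C7-C5 and C1-C2, so a ring of six carbons closes. In the drawn product C3-C4 rises to a double bond, while C7-C3, C4-C1 and C5-C2 each drop to a single bond. The path treated here is the endo one.

The forecaster reasoned that the two carbonyl groups would pull electron density from C2 and C5 and would lower the energy of the empty orbital of that alkene. It reasoned that the filled orbital of partner A could then donate into it effectively. The forecaster judged that this activation should put the barrier at the lower end of the range it expected. The forecaster argued that both partners are symmetric, so the two forming bonds should have essentially the same length. The forecaster reasoned that turning two pi bonds into two sigma bonds should release much energy, so the transition state should be early. It expected the forming bonds to be still long at that point, with the new ring far from complete.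

Now the calculation, starting with the geometry of the saddle point. The optimised structure has a single imaginary frequency of 435i cm-1, and along the path the bonds change in one stage. One of the new bonds appears as C7-C5 at 2.28 Å at the transition state. The forecast of 2.25 Å for C7-C5 turned out 0.03 Å too short, which counts as a hit. Its partner on the other side of the ring appears as C1-C2 at 2.28 Å. The forecast of 2.25 Å for C1-C2 turned out 0.03 Å too short, which counts as a hit. The finished ring has C7-C5 at 1.54 Å at the product end of the path and C1-C2 at 1.54 Å.

How far along are the bonds at the saddle point? The charges are IAO charges and the bond orders are of Wiberg's kind, in the IAO basis, at B3LYP-D3(BJ)/def2-SVP. The new bonds carry a C7-C5 bond order of 0.32 at the transition state and a C1-C2 bond order of 0.32. Within partner A the calculation has a C3-C4 bond order of 1.35 and a C7-C3 bond order of 1.53. The remaining two bonds on the drawn list come with a C4-C1 bond order of 1.53 and a C5-C2 bond order of 1.48. The two forming bonds have made 31% of their change in bond order on average. The blind forecast that the transition state would be early holds: the transition state is early.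

Between the two molecules, the gap from the HOMO of partner B to the LUMO of partner A at B3LYP-D3(BJ)/def2-SVP, 6.6 eV, is larger than the gap from the HOMO of partner A to the LUMO of partner B at B3LYP-D3(BJ)/def2-SVP, 3.6 eV.

What remains is the energy of the step. Unless the sentence names something else, read every energy as electronic energy with zero-point energy at ωB97X-D/def2-TZVP on geometries from B3LYP-D3(BJ)/def2-SVP in the gas phase and every barrier as measured from the separated molecules. The whole step comes to a reaction energy of -44.1 kcal/mol at ωB97X-D/def2-TZVP//B3LYP-D3(BJ)/def2-SVP in the gas phase, in electronic energy with zero-point energy, between the separate, relaxed molecules of the two sides. The barrier, counted from the separated molecules, moves by 0.2 kcal/mol on the way from the gas phase into the SMD (solvation model based on density) continuum model of toluene, at B3LYP-D3(BJ)/def2-SVP, in electronic energy: the two values count as about the same. The barrier, counted from the separated molecules, moves by 0.4 kcal/mol on the way from the gas phase into the SMD (solvation model based on density) continuum model of acetonitrile, at B3LYP-D3(BJ)/def2-SVP, in electronic energy: the two values count as about the same.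

The climb itself, level by level, is the final item. On the geometries optimised at B3LYP-D3(BJ)/def2-SVP, the saddle point's and those of the minima on both sides, the barrier in electronic energy with zero-point energy above the separated molecules in the gas phase comes to 7.9 kcal/mol at B3LYP-D3(BJ)/def2-SVP, 18.4 kcal/mol at B3LYP/6-31G(d), 13.1 kcal/mol at M06-2X/def2-TZVP, 6.0 kcal/mol at PBE0-D3(BJ)/def2-SVP and 15.6 kcal/mol at ωB97X-D/def2-TZVP. The blind forecast of 14.0 kcal/mol for the barrier in electronic energy with zero-point energy above the separated molecules at ωB97X-D/def2-TZVP//B3LYP-D3(BJ)/def2-SVP in the gas phase turned out 1.6 kcal/mol too low, which counts as a hit.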